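`CCOC(=O)[C:6]1=[CH:8][C:2](=O)[C@@H:3]1[Si](C)(C)C>>CCOC(=O)/[C:6]([CH:8]=[C:2]=O)=[CH:3]\[Si](C)(C)C`

`C[Si](C)(C)[C@H:3]1[C:2](=O)[CH:8]=[C:6]1c1ncco1>>C[Si](C)(C)/[CH:3]=[C:6](\c1ncco1)[CH:8]=[C:2]=O`

One class holds both reactions shown: taken from left to right as drawn, either one is an electrocyclic ring opening of a cyclobutenone to a vinylketene.

Both reactions share one labelled core, the four carbons C2, C3, C6 and C8, and the trimethylsilyl group on C3. On the left-hand side of each reaction these four carbons form a four-membered ring: C2 is the ketone carbon, C3 carries one hydrogen beside the silyl group, and C6 and C8 are joined by the ring's double bond. On the right-hand side of each stands an open chain, with a ketene unit at C2 joined through C8 to C6, and with C3 as an alkene carbon. The C2-C3 bond breaks. C2-C8 rises to a double bond, C6-C3 rises to a double bond, and C8-C6 drops to a single bond. The one group that is changed stands on C6: an ethoxycarbonyl group in the ethoxycarbonyl member, an oxazole ring bound through its C2 position in the oxazol-2-yl member. On the left-hand side this group sits on a ring atom whose bonds to C3 and C8 both change, next to the breaking bond's C3 end. On the right-hand side it sits on that same atom, the chain carbon between C3 and C8.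

Two reaction energies within 1.0 kcal/mol of each other are too close to call; otherwise the more negative one is named as the lower; the structures of reactants and products were optimised once, at B3LYP-D3(BJ)/def2-SVP, and both levels use them; either member's reaction energy is a difference between the reactant and the product, each at its lowest located minimum: right-hand side less left-hand side; only the level changes; the reaction energies stay electronic and in the gas phase.

The ethoxycarbonyl member has a reaction energy of -7.2 kcal/mol at B3LYP/def2-SVP, the oxazol-2-yl member one of -1.5 kcal/mol: the ethoxycarbonyl member is lower in reaction energy by 5.7 kcal/mol.

The reaction energies at B3LYP-D3(BJ)/def2-SVP are -7.2 kcal/mol (the ethoxycarbonyl member) and -1.5 kcal/mol (the oxazol-2-yl member), so that the ethoxycarbonyl member lies 5.7 kcal/mol lower.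

The difference, the oxazol-2-yl member's reaction energy less the ethoxycarbonyl member's, is what a formal exchange would cost or give: the oxazol-2-yl member's reaction forwards together with the ethoxycarbonyl member's backwards.

The shifts from B3LYP/def2-SVP to B3LYP-D3(BJ)/def2-SVP are 0.0 kcal/mol (the ethoxycarbonyl member) and 0.0 kcal/mol (the oxazol-2-yl member); the difference is +5.7 kcal/mol both times: unchanged to the tenth.

For this class the count runs over 350 pairs, which draw on 307 reactions: the median sizes are 0.6 kcal/mol for the shift of a reaction energy and 0.4 kcal/mol for the change of a difference; in eight pairs out of ten the change stays at 0.8 kcal/mol or less; for the 253 pairs that can be ranked at B3LYP/def2-SVP, the ranking at B3LYP-D3(BJ)/def2-SVP is the same in 238, reversed in none and too close to call in 15; the pairs counted for the class include this pair.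

Given a further pair from this class, take the difference at B3LYP-D3(BJ)/def2-SVP to be its value at B3LYP/def2-SVP: within 0.8 kcal/mol of that value eight times out of ten; in 238 of the 253 ranked pairs the lower member stays the same; single reaction energies are shifted more, but less than twice as much: 0.6 kcal/mol against 0.4 kcal/mol in the median; what is measured is the change of level, not the error of either level.

The rule holds exactly here: the difference is the same to the tenth at both settings; and the ethoxycarbonyl member keeps the lower reaction energy from B3LYP/def2-SVP to B3LYP-D3(BJ)/def2-SVP.

How often such an estimate holds was counted on some computed cases of the class; for further cases it may hold less often.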